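I begin with what the forecaster could see. It had the drawn structures and the list of changing bonds. It had no number from the calculation. So I look at the same drawing first: `[H]/N=[C:2](/C)[NH:5][C:9](=C)[O:3]C>>[H]/N=[C:2](/C)[O:3]C.C=[C:9]=[NH:5]`.

I read it atom by atom. N5 is bonded to C2 and to C9. C2 also carries a methyl group and the imine nitrogen. C9 carries a methylene end and O3, and O3 carries a methyl group. Now the changes. C2-O3 forms. N5-C2 breaks. C9-O3 breaks. N5-C9 rises to a double bond. One bond forms and two break, and the reacting atoms C2, N5, C9 and O3 make a ring of four atoms at the transition state. The products are `[H]/N=C(/C)OC` and `C=C=N`.

Now I follow the forecaster's reasoning. The forecaster reasoned that a four-centre shift would suffer from poor overlap in the small ring. The forecaster thought that the lone pair on N5 should push into the new double bond and ease the climb. It judged that C2 would be electrophilic enough to accept O3 while shedding N5. The forecaster reasoned that a cumulated double bond in the product should make the step uphill. It inferred that an uphill step would push the transition state toward the product side. It concluded that the saddle point would be late. It pictured both breaking bonds stretched past their equilibrium lengths. It expected N5-C2 to stay a little shorter than C9-O3 at that point. The forecaster guessed a figure for the barrier and one for each of those two lengths.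

I turn to the calculation and take one question at a time. The saddle point carries a single imaginary frequency of 391i cm-1. Next, the height of the climb. Barriers are counted from the minimum at the reactant end of the path; unless something else is named they are given in electronic energy, in the gas phase, at B3LYP-D3(BJ)/def2-SVP. For this step the calculation gives a barrier of 73.6 kcal/mol in electronic energy above the minimum at the reactant end of the path at B3LYP-D3(BJ)/def2-SVP in the gas phase. The blind forecast of 40.0 kcal/mol for the barrier in electronic energy above the minimum at the reactant end of the path at B3LYP-D3(BJ)/def2-SVP in the gas phase came out 33.6 kcal/mol too low. The two ends of the path are separated by a reaction energy in electronic energy between the minima at the two ends of the path at B3LYP-D3(BJ)/def2-SVP in the gas phase that comes to 23.4 kcal/mol.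

Then the geometry, one bond at a time. The path opens with N5-C2 measuring 1.40 Å at the reactant end of the path. The optimised saddle point has N5-C2 measuring 2.16 Å at the transition state. The forecast of 1.95 Å for N5-C2 came out 0.21 Å too short.

The other bond to break is next. The path opens with C9-O3 measuring 1.35 Å at the reactant end of the path. At the saddle point the calculation has C9-O3 measuring 1.53 Å at the transition state. The forecast of 2.00 Å for C9-O3 came out 0.47 Å too long.

One bond of the ring remains. It stands with C2-O3 measuring 1.64 Å, and the path closes with C2-O3 measuring 1.36 Å at the product end of the path.

What about the charges on the two atoms that bridge the ring? Charges are IAO charges and bond orders are Wiberg bond orders in the IAO basis. The path opens with N5 with a charge of -0.32 e at the reactant end of the path, and the saddle point has N5 with a charge of -0.59 e at the transition state. For oxygen, the path opens with O3 with a charge of -0.32 e at the reactant end of the path, and the saddle point has O3 with a charge of -0.22 e at the transition state.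

How far has each bond come at the saddle point? I take them in turn. N5-C2 has made 80% of its change in bond order. C9-O3 has made 31% of its change in bond order. C2-O3 has made 57% of its change in bond order. The three forming and breaking bonds have made 56% of their change in bond order on average. The saddle point also has a synchronicity of 0.78 at the transition state. The path runs in one stage. The blind forecast that the transition state would be late does not hold: the saddle point is central.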